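`Cl/[CH:2]=[CH:1]\[CH:9]=[CH2:5].O=[N+]([O-])[C:8]#[C:6]C(F)(F)F>>O=[N+]([O-])[C:8]1=[C:6](C(F)(F)F)[CH2:5][CH:9]=[CH:1][C@H:2]1Cl`

`CO/[CH:2]=[CH:1]\[CH:9]=[CH2:5].O=[N+]([O-])[C:8]#[C:6]C(F)(F)F>>CO[C@H:2]1[CH:1]=[CH:9][CH2:5][C:6](C(F)(F)F)=[C:8]1[N+](=O)[O-]`

The two reactions drawn here belong to one class: read from left to right, each is a Diels-Alder reaction with an alkyne as the dienophile.

Same in both: the alkyne. Its triple bond is C6-C8, with a nitro group on C8 and a trifluoromethyl group on C6, so neither alkyne carbon has a hydrogen. The diene skeleton is shared too: a four-carbon chain running C5, C9, C1, C2, with double bonds at C5-C9 and C1-C2 and a single bond at C9-C1. C5 is a bare methylene end.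

Two bonds form in both reactions: C5-C6 and C2-C8. So the methylene end joins the carbon carrying the trifluoromethyl group, and C2 joins the carbon carrying the nitro group. No bond breaks. C5-C9 drops to a single bond, C1-C2 drops to a single bond, C9-C1 rises to a double bond, and C6-C8 drops from a triple to a double bond.

The one group that changes sits on C2: a chlorine atom in the chloro member, a methoxy group attached through its oxygen in the methoxy member. C2 is the atom that gains the bond to C8, so the changed group stands directly on a reacting atom.

Each product is a six-membered carbon ring, going round as C2, C8, C6, C5, C9, C1, with its two double bonds at C6-C8 and C9-C1. C5 is now a ring methylene, and C2 is a ring carbon with one hydrogen and the changed group.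

The numbers compared are electronic energies in the gas phase; each structure is the one optimised at B3LYP-D3(BJ)/def2-SVP, whatever the level of its energy; for either member a barrier is the height above the separated molecules; at 1.0 kcal/mol or less a gap counts as too close to call.

For the chloro member the barrier at M06-2X/def2-TZVP is 14.8 kcal/mol, for the methoxy member it is 6.1 kcal/mol: the two lie 8.7 kcal/mol apart, and the methoxy member has the lower barrier.

At ωB97M-V/def2-TZVP, the chloro member has a barrier of 15.4 kcal/mol and the methoxy member one of 7.1 kcal/mol, a gap of 8.3 kcal/mol with the methoxy member as the lower.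

The barriers move by +0.6 kcal/mol for the chloro member and by +1.0 kcal/mol for the methoxy member between M06-2X/def2-TZVP and ωB97M-V/def2-TZVP: the gap (the methoxy member's barrier less the chloro member's) goes from -8.7 kcal/mol to -8.3 kcal/mol and so moves by 0.4 kcal/mol.

Across 248 counted pairs of 278 reactions in this class, the median size of a barrier's move is 0.4 kcal/mol, that of a gap's move 0.2 kcal/mol; 0.4 kcal/mol or less is the move of eight gaps in ten; the order that is called at M06-2X/def2-TZVP, in 150 pairs, stands at ωB97M-V/def2-TZVP in 142, is turned round in none and is too close to call in 8; this pair is among those counted.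

Should a further pair of this class come up, the gap at M06-2X/def2-TZVP stands for the gap at ωB97M-V/def2-TZVP, give or take 0.4 kcal/mol in eight cases of ten; against a gap's 0.2 kcal/mol, a barrier's own median move is 0.4 kcal/mol: twice as much or more; these numbers are on the change of level alone, not on how true either level is.

Here the gap moves by 0.4 kcal/mol, which is within the allowance of 0.4 kcal/mol; and the order stands: the lower barrier is the methoxy member's at M06-2X/def2-TZVP and at ωB97M-V/def2-TZVP.

How often such an estimate holds was counted on some computed cases of the class; for further cases it may hold less often.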